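`COC(=O)[CH:6]=[N+:4]=[N-:8].C/[N:7]=[CH:5]/CC(F)(F)F`

Let's start with the bonds you have to make: C6-C5 and N8-N7. You can find both in the drawing, labels and all: `COC(=O)[CH:6]=[N+:4]=[N-:8].C/[N:7]=[CH:5]/CC(F)(F)F>>COC(=O)[C@H:6]1[N:4]=[N:8][N:7](C)[C@@H:5]1CC(F)(F)F`. The step drawn here, read from left to right, is a 1,3-dipolar cycloaddition of a diazo compound to an imine.

Now read the left side with me. In the first molecule, C6 carries a hydrogen and the ester group, and from C6 a chain of two nitrogens runs on: N4 with a formal plus charge, then N8 at the end with a formal minus charge. In the second molecule, N7 carries a methyl group and is double-bonded to C5, and C5 holds a hydrogen and a methylene that bears the trifluoromethyl group. Nothing falls off: every atom on the left is there on the right too. What you give up are double bonds in two places: C6-N4 drops to a single bond, and C5-N7 drops to a single bond.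

Count the ring with me on the right side: C6, N4, N8, N7, C5 and back to C6. That makes a ring of five atoms, and the new bonds C6-C5 and N8-N7 are what close it. The methyl group stays on N7, and the ester group stays on C6.

From here on you need numbers, and two conventions go with them. What follows is electronic energy at B3LYP-D3(BJ)/def2-SVP in the gas phase wherever nothing else is named, with each barrier counted from the complex of the two partners. Bond orders are Wiberg bond orders in the IAO basis.

Now walk along the path with your eye on C6 with C5 and on N8 with N7: at 25% of the stretch of the path in which the bonds change the electronic energy at B3LYP-D3(BJ)/def2-SVP in the gas phase is 24.3 kcal/mol above the complex of the two partners, with C6-C5 at 2.29 Å (bond order 0.21), N8-N7 at 2.26 Å (0.16).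

Where does the transition state lie? The transition state comes at 43% of the stretch of the path in which the bonds change. How high does it stand? The calculation gives a 28.5 kcal/mol barrier in electronic energy above the complex of the two partners at B3LYP-D3(BJ)/def2-SVP in the gas phase. Beside that barrier stands a 29.6 kcal/mol barrier in electronic energy above the complex of the two partners at ωB97M-V/def2-TZVP//B3LYP-D3(BJ)/def2-SVP in the gas phase. Is this saddle point early or late? Judged by how far the bond changes have come, the transition state is early. The path has a single stage.

Go on along the path and look again at C6-C5 and N8-N7: at 74% of the stretch of the path in which the bonds change the electronic energy at B3LYP-D3(BJ)/def2-SVP in the gas phase is 13.3 kcal/mol above the complex of the two partners, with C6-C5 at 1.67 Å (bond order 0.87), N8-N7 at 1.78 Å (0.76).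

The point at 74% of that stretch is not the path's end: its energy stands 23.4 kcal/mol above the minimum at the product end of the path. For the step as a whole, the calculation gives a -10.1 kcal/mol reaction energy in electronic energy between the minima at the two ends of the path at B3LYP-D3(BJ)/def2-SVP in the gas phase.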